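At the reactant end of the path, before any bond has started to change, what molecule stands there, and what does it become? The reaction as drawn is `CO[C:2](=O)[C@@:5]1(C)[CH:4]=[CH:1][C:6](c2ccccn2)=[CH:8]1>>CO[C:2](=O)[C@H:8]1[C:5](C)=[CH:4][CH:1]=[C:6]1c1ccccn1`.

The step drawn here, read from left to right, is a [1,5]-sigmatropic shift of an acyl group around a cyclopentadiene ring.

What is the reactant? The reactant, `CO[C:2](=O)[C@@:5]1(C)[CH:4]=[CH:1][C:6](c2ccccn2)=[CH:8]1`, has a five-membered ring of the carbons C5, C4, C1, C6 and C8, joined in that order and closed by a bond from C8 back to C5. The ring double bonds are drawn at C1-C4 and C8-C6. C5 is the one ring atom with four single bonds, and its configuration is drawn as defined.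

Which groups sit at the reacting atoms? C5 carries a methyl group and the methyl ester group. The carbonyl carbon of that ester is C2, which bears a doubly bound oxygen and a methoxy group. C8, the ring neighbour of C5, carries one hydrogen. Its other ring neighbour is C6, which carries a pyridyl group, joined through the pyridine carbon next to the nitrogen. C4 and C1 each carry one hydrogen.

Which bonds form and which break? C2-C5 breaks and C2-C8 forms, one of each. The ester group thus passes from C5 to the neighbouring ring atom C8, and C2 keeps its oxygen atoms throughout. The five ring atoms stay joined in the same order.

What happens to the bonds of the ring? In the same step, C5-C4 rises to a double bond. C6-C1 also rises to a double bond. C8-C6 drops to a single bond, and C1-C4 drops to a single bond as well. The two drawn ring double bonds therefore stand in new places.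

What is the product? The product, `CO[C:2](=O)[C@H:8]1[C:5](C)=[CH:4][CH:1]=[C:6]1c1ccccn1`, is again a cyclopentadiene ring. C8 is now the ring atom with four single bonds: it carries the hydrogen and the ester group, and its configuration is drawn as defined. The methyl group stays on C5, which is now a doubly bonded ring carbon. The pyridyl group stays on C6, which is doubly bonded as well, to C1.

How far along the path from this reactant to this product does the saddle point lie, and where does that place the step among the others of its class?

Counted from the minimum at the reactant end of the path, the energies are electronic, at B3LYP-D3(BJ)/def2-SVP in the gas phase; how far a bond has come is measured by the share made of its change in Wiberg bond order from end to end of the path. The barrier comes to 25.9 kcal/mol, the reaction energy to -7.5 kcal/mol. The saddle point has C2-C8 at 1.89 Å (bond order 0.42) and C2-C5 at 1.88 Å (bond order 0.45). There the two forming and breaking bonds have come 48% of their way on the mean; in its class, 184 steps computed alike, the median is 49% and eight of ten lie between 48% and 52%: this step lies at the lower edge of that span, within a point of its end. Cut in two at their median reaction energy, -2.7 kcal/mol, these steps stand so: the half with the lower reaction energies has its saddle points at a median of 49%, the other half at 50%: within a point of each other: in this class the two halves do not part; this step is of the half with the lower reaction energies. Three classes, computed alike and ordered by their median reaction energies, each with that median and, behind it, the median of how far the bonds have come at its saddle points: a 1,3-dipolar cycloaddition of a carbonyl oxide to an alkene, 105 steps: -52.4 kcal/mol, 21%; a 1,4-shift of a hydrogen from the syn alkyl group of a carbonyl oxide to its end oxygen, 54 steps: -17.3 kcal/mol, 44%; this step's class, 184 steps: -2.7 kcal/mol, 49%. Within 3 points of the median of this step's class: there lie eight of ten or more of its steps, and so much a next step of the class has to allow for.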